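`Fc1ccccc1/[N:8]=[CH:9]/[O:4][c:3]1ccccc1>>Fc1ccccc1[N:8]([CH:9]=[O:4])[c:3]1ccccc1`

`COc1cccc(/[N:8]=[CH:9]/[O:4][c:3]2ccccc2)c1>>COc1cccc([N:8]([CH:9]=[O:4])[c:3]2ccccc2)c1`

The pair shown is made of two reactions of a single class: each time, from left to right as drawn, a Chapman rearrangement.

The single change between the two structures is the group on N8: a 2-fluorophenyl ring in the 2-fluorophenyl member, a 3-methoxyphenyl ring in the 3-methoxyphenyl member. On the left-hand side of each reaction stands an aryl formimidate, an open-chain molecule with two aromatic rings: the varied ring on N8, and an unsubstituted phenyl ring joined to O4 through its carbon C3. Between N8 and O4 lies C9, which bears one hydrogen. On the right-hand side stands a formamide, in which N8 carries three groups: the varied ring, the phenyl ring and a formyl group. The right-hand side has a bond that the left-hand side lacks: C3-N8 forms. C3-O4 breaks. C9-N8 drops to a single bond. O4-C9 rises to a double bond. On both sides, the varied ring is attached directly to N8, which is an atom whose bonds change. The substituent on that ring stands further off. In the 2-fluorophenyl member, the fluorine sits on the ring carbon adjacent to the carbon bonded to N8. In the 3-methoxyphenyl member, the methoxy group sits on a ring carbon separated from that carbon by one ring position.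

A reaction energy is, for both members, the difference between the reactant and the product, each at its lowest located minimum, left-hand side subtracted from right-hand side; which member has the lower, that is the more negative, reaction energy is said only for differences above 1.0 kcal/mol; the four numbers rest on the structures optimised at B3LYP-D3(BJ)/def2-SVP, on which the harmonic frequencies are computed at the same level; only the kind of energy changes; level and medium stay B3LYP-D3(BJ)/def2-SVP and the gas phase; each free energy is that of ideal gases at 1 atm and 298.15 K. In electronic energy the reaction energy of the 2-fluorophenyl member is -17.3 kcal/mol and that of the 3-methoxyphenyl member -18.2 kcal/mol: a difference of 0.9 kcal/mol, too close to call. The reaction energies in free energy are -15.5 kcal/mol (the 2-fluorophenyl member) and -17.3 kcal/mol (the 3-methoxyphenyl member): a difference of 1.8 kcal/mol, and the 3-methoxyphenyl member lies lower. The 3-methoxyphenyl member's reaction energy less the 2-fluorophenyl member's equals the energy of an exchange on paper, in which the 3-methoxyphenyl member's reaction runs forwards and the 2-fluorophenyl member's backwards. As the kind of energy changes, the 2-fluorophenyl member's reaction energy shifts by +1.8 kcal/mol, the 3-methoxyphenyl member's by +0.9 kcal/mol; that takes the difference from -0.9 kcal/mol to -1.8 kcal/mol: a change of 0.9 kcal/mol. In this class, where 178 pairs of 132 reactions are counted, a pair's difference changes by a median of 0.5 kcal/mol, against 1.0 kcal/mol for a reaction energy alone, both as sizes; in eight pairs out of ten the change is 0.9 kcal/mol or less; a lower member can be named in electronic energy in 67 pairs: in free energy the same member is lower in 55, the other in none, and the call is too close in 12; the pairs counted for the class include this pair. Looking ahead to the next pair of this class, carry the difference in electronic energy over unchanged; eight times out of ten the difference in free energy lies within 0.9 kcal/mol of that; in 55 of the 67 ranked pairs the lower member stays the same; one reaction energy alone shifts by 1.0 kcal/mol in the median, at least double the 0.5 kcal/mol of a difference; whether the harmonic treatment is right in itself, these counts do not say. Carried over unchanged, this pair's difference would be off by 0.9 kcal/mol, within the 0.9 kcal/mol allowed; the call is too close in electronic energy; in free energy the lower reaction energy belongs to the 3-methoxyphenyl member.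

How often such an estimate holds was counted on some computed cases of the class; for further cases it may hold less often.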